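`CC(=O)[CH:1]=[N+:7]=[N-:5].C[C:2](C=O)=[CH2:4]`

Two bonds have to be made in this step: C1-C4 forms, and N5-C2 forms. No bond breaks as drawn. C1-N7 drops to a single bond, and in the same step C4-C2 drops to a single bond. N7 and N5 stay joined to each other, with a double bond drawn between them in the starting molecule and in the product alike.

The molecule that supplies C1, N7 and N5 is `CC(=O)[CH:1]=[N+:7]=[N-:5]`, a diazo compound. Its reacting chain runs from C1 through the central nitrogen N7 to the terminal nitrogen N5; as drawn, N7 carries a formal positive charge and N5 a formal negative one. C1 bears one hydrogen and an acetyl group, whose carbonyl carbon is attached directly to C1.

The other molecule, `C[C:2](C=O)=[CH2:4]`, supplies C2 and C4, the two carbons of its alkene. C4 is an unsubstituted methylene end with two hydrogens. C2 bears no hydrogen; it carries a methyl group and a formyl group.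

The product, `CC(=O)[C@H:1]1[N:7]=[N:5][C@@:2](C)(C=O)[CH2:4]1`, is a pyrazoline, with a ring of five atoms. Going round that ring, one meets C1, N7, N5, C2 and C4. The two nitrogens now form an azo unit inside the ring, and neither carries a formal charge. C4 keeps its two hydrogens and is the ring's methylene, standing between C1 and C2. The acetyl group and the hydrogen remain on C1, next to N7. The methyl and formyl groups both remain on C2, the quaternary ring carbon attached to N5. Both carbonyl groups stay outside the ring, as drawn in the starting molecules. C1 and C2 are stereocentres in the drawn product, each with its configuration specified.

For this reaction's class there is a card, counted over 55 reactions that we computed ourselves; as drawn, each is a 1,3-dipolar cycloaddition of a diazo compound to an alkene, and each has a path that joins its two ends; all of them are computed here along the path that bonds the substituted carbon of the alkene to the nitrogen end of the dipole, pair a diazo compound with a 1,1-disubstituted alkene, and vary in the group on the diazo carbon and in the second group on the carbon that bears a methyl group. At ωB97M-V/def2-TZVP//B3LYP-D3(BJ)/def2-SVP in the gas phase, all energies are electronic; a barrier counts from the separated molecules. The card's barriers have a median of 16.9 kcal/mol; eight of ten lie between 11.4 kcal/mol and 22.4 kcal/mol. How far such an estimate carries, the members show: left out in turn and given the median of the others, they are missed by 3.8 kcal/mol on the mean; for 31% of them the estimate lies within two kcal/mol. This reaction's own estimate, made without it, is 16.9 kcal/mol. Calculated, the barrier is 14.8 kcal/mol. That lies inside the span of the card's middle eight tenths. The estimate is 2.1 kcal/mol too high; this miss is smaller than the card's mean error, 3.8 kcal/mol. At the saddle point, C1-C4: between 2.11 Å and 2.24 Å in eight of ten of the card's reactions, 2.20 Å by the card's estimate, 2.09 Å in the calculation; N5-C2: between 2.21 Å and 2.47 Å in eight of ten of the card's reactions, 2.32 Å by the card's estimate, 2.41 Å in the calculation. As judged by how far its bonds have changed, the saddle point is early.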